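`C[N+:2](=[CH2:1])[N-:6]C(=O)C(F)(F)F.CC/[CH:7]=[CH:4]/C>>CC[C@H:7]1[CH2:1][N:2](C)[N:6](C(=O)C(F)(F)F)[C@@H:4]1C`

`C[N+:2](=[CH2:1])[N-:6]C(=O)C(F)(F)F.CO/[CH:7]=[CH:4]/C>>CO[C@H:7]1[CH2:1][N:2](C)[N:6](C(=O)C(F)(F)F)[C@@H:4]1C`

The two reactions shown share their class: either one, taken from left to right as drawn, is a 1,3-dipolar cycloaddition of an azomethine imine to an alkene.

The ethyl member and the methoxy member start from the same azomethine imine on the left-hand side: a methylene end, C1, doubly bonded to N2, which carries a methyl group and a formal plus charge, and next to it N6, with a formal minus charge and a trifluoroacetyl group. The other left-hand partner in each member is an open-chain alkene with a C7-C4 double bond and a methyl group on C4. The right-hand side of each member is a single molecule. It is a five-membered ring of three carbons and two neighbouring nitrogens, and it carries no formal charges. Two new bonds close that ring: C1-C7 forms and N6-C4 forms. C1-N2 drops to a single bond, and C7-C4 drops to a single bond. One group differs between the members, and it stands on C7, an atom whose bonds change. In the ethyl member, C7 bears an ethyl group, attached through carbon; in the methoxy member, C7 bears a methoxy group, attached through oxygen. On the right-hand side that group is still on C7, now a ring carbon joined to C1 and C4: it sits directly on one end of the C1-C7 bond and next to the carbon end of the N6-C4 bond.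

What is compared throughout is the reaction energy at B3LYP-D3(BJ)/def2-SVP in the gas phase; a difference of 1.0 kcal/mol or less is too close to call; above that, the lower reaction energy is the more negative or less positive one; structures are not part of the comparison: reactants and products are those of B3LYP-D3(BJ)/def2-SVP, and so are the harmonic frequencies; either member's reaction energy is a difference between the separate, relaxed molecules of the two sides: right-hand side less left-hand side; the conditions behind a free energy are an ideal gas at 1 atm for each molecule, and 298.15 K; two molecules end as one in both reactions: translation and rotation are given up for vibration, a loss of entropy that the free energy counts and the electronic energy does not.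

The ethyl member has a reaction energy of -46.7 kcal/mol in electronic energy, the methoxy member one of -41.8 kcal/mol: a difference of 4.9 kcal/mol, and the ethyl member lies lower.

In free energy, -26.9 kcal/mol is computed as the reaction energy of the ethyl member, -23.3 kcal/mol as that of the methoxy member; the difference comes to 3.6 kcal/mol, and the lower value belongs to the ethyl member.

The difference, the methoxy member's reaction energy less the ethyl member's, is what a formal exchange would cost or give: the methoxy member's reaction forwards together with the ethyl member's backwards.

The shifts from electronic energy to free energy are +19.8 kcal/mol (the ethyl member) and +18.5 kcal/mol (the methoxy member); the difference reads +4.9 kcal/mol in electronic energy and +3.6 kcal/mol in free energy and so changes by 1.3 kcal/mol.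

For 288 counted pairs from 303 reactions of the class, a pair's difference changes by a median of 0.5 kcal/mol, against 18.9 kcal/mol for a reaction energy alone, both as sizes; in eight pairs out of ten the change is 0.9 kcal/mol or less; a lower member can be named in electronic energy in 200 pairs: in free energy the same member is lower in 175, the other in none, and the call is too close in 25; this pair was itself counted for the class.

Given a further pair from this class, the difference in electronic energy serves as the estimate in free energy, to within 0.9 kcal/mol eight times out of ten; the ranking is kept in 175 of 200 ranked pairs; a difference changes by 0.5 kcal/mol in the median, a reaction energy on its own shifts by 18.9 kcal/mol: at least twice as much; the 0.9 kcal/mol reflects how the differences scatter, not how accurate the harmonic treatment is.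

This pair's own difference changes by 1.3 kcal/mol between the two settings, outside the rule's 0.9 kcal/mol; the ethyl member stays the lower member, in electronic energy and in free energy.

How often such an estimate holds was counted on some computed cases of the class; for further cases it may hold less often.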